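Look at what sits around the reacting atoms in the drawing: `[C@H]1([C@H](O[C@@H]([C@H]2NN=C(/C2=N\[H])/[C:2](=[CH:7]/Cl)[O:1][CH2:6][CH:8]=[CH2:4])[C@@H]1O)CO)O>>[CH:8](=[CH2:6])[CH2:4][C@H:7](Cl)[C:2](C1=NN[C@@H](/C1=N/[H])[C@@H]1O[C@@H]([C@H]([C@H]1O)O)CO)=[O:1]`. On the left, C7 carries a chlorine and a double bond to C2. C2 carries O1 and a ring carbon, and that ring carbon is double-bonded to a ring nitrogen. O1 holds the allyl chain of C6, C8 and C4, with a double bond between C8 and C4.

As drawn, the step is a Claisen shift of an allyl enol ether.

The drawing demands two changes: C4-C7 forms and C6-O1 breaks. Around them, C2-C7 becomes single and O1-C2 becomes a double bond. On the allyl side, C8-C6 becomes a double bond and C4-C8 falls to a single bond.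

What should the substituents do to this? The forecaster reasoned that the electron-poor ring carbon on C2 would act as an acceptor and lower the barrier of the parent ether. It reasoned that this acceptor should stabilise enolate-like character in the O1, C2, C7 fragment. The forecaster expected the chlorine on C7 to be a modest perturbation. It judged that twisting the vinyl ether out of conjugation with the ring would take back a part of the gain. For the transition state, the forecaster pictured C6-O1 as substantially stretched and the forming C4-C7 bond as long. It reasoned that the acceptor on C2 should push the structure slightly further toward bond breaking.

Now the bonds themselves. The reactant has C6-O1 of length 1.44 Å at the path's reactant end, and the product has C4-C7 measuring 1.54 Å at the product end of the path. The saddle point shows C4-C7 at 2.26 Å and C6-O1 at 1.91 Å in the transition state. The forecast of 2.35 Å for C4-C7 came out 0.09 Å too long. The forecast of 2.02 Å for C6-O1 proved 0.11 Å too long.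

Bond orders are Wiberg's, by GFN2-xTB. For the two drawn changes, the saddle point has C4-C7 with a bond order of 0.30 at the saddle and C6-O1 with a bond order of 0.44. On the oxygen side, the same structure has O1-C2 with a bond order of 1.35 and C2-C7 with a bond order of 1.41. On the allyl side, it has C8-C6 with a bond order of 1.38 and C4-C8 with a bond order of 1.55.

How high is the climb? Gas-phase electronic energy is meant, counted from the minimum at the start of the path, unless said otherwise. Geometries and energies are those of OrbMol v2, a neural network potential. This rearrangement comes out with a 26.9 kcal/mol barrier. The blind forecast of 26.0 kcal/mol for the barrier turned out 0.9 kcal/mol too low. The step as a whole comes with a reaction energy of -24.6 kcal/mol, from one end of the path to the other. The path began from a single initial conformer. The potential mimics ωB97M-V in def2-TZVPD. The energy of the saddle point was lowered by three tenths of a kcal/mol, a shift fitted to DFT on similar steps.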